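How much of the new ring exists at the transition state of this step? The drawing comes first: `COC(=O)C[C:8]#[N+:4][S-:3].c1csc([C:2]#[CH:9])c1>>COC(=O)C[c:8]1[n:4][s:3][cH:9][c:2]1-c1cccs1`. The step drawn here, read from left to right, is a 1,3-dipolar cycloaddition of a nitrile sulfide to an alkyne. Partner A is `COC(=O)C[C:8]#[N+:4][S-:3]`, which bears S3, N4 and C8, and partner B is `[CH:9]#[C:2]c1cccs1`, which bears C2 and C9.

What can be read off the structures? In partner A, C8 carries a methylene group that leads to the ester group, and C8 is joined by a triple bond to N4, which bears S3. N4 is drawn with a positive formal charge, S3 with a negative one. In partner B, C2 carries a sulfur-containing five-membered ring, and C9 is the terminal carbon with its hydrogen. Two bonds form: C8-C2 and S3-C9. The product drawn holds a new five-membered ring. Does an intermediate interrupt the way there? The path runs in one stage.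

So what has to be known is how far apart the reacting atoms stand at the saddle point. The optimised structure has C8-C2 at 2.36 Å and S3-C9 at 2.58 Å at the transition state. The end of the path offers the yardstick, with a C8-C2 distance of 1.45 Å at the product end of the path and an S3-C9 distance of 1.72 Å.

A distance gives only part of the account. By bond order is meant the Wiberg bond order in the IAO basis, by charge the IAO charge, at B3LYP-D3(BJ)/def2-SVP. The new contacts show a bond order of 0.21 for C8-C2 at the transition state and a bond order of 0.29 for S3-C9. What of the bonds drawn as triple in the partners? The calculation has a bond order of 2.22 for C8-N4 and a bond order of 2.51 for C2-C9. On average the two forming bonds stand at 21% of their change in bond order, and the transition state is early.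

Which partner gives electrons? The orbitals offer one measure: the gap from the HOMO of partner B to the LUMO of partner A at B3LYP-D3(BJ)/def2-SVP, 5.7 eV, is larger than the gap from the HOMO of partner A to the LUMO of partner B at B3LYP-D3(BJ)/def2-SVP, 4.6 eV. The charges offer another, with -0.13 e on S3 at the reactant end of the path and 0.06 e on S3 at the transition state.

What does it cost to bend each molecule into shape? Barriers are counted from the complex of the two partners; unless something else is named they are given in electronic energy, in the gas phase, at ωB97M-V/def2-TZVP//B3LYP-D3(BJ)/def2-SVP. The bill opens with 14.0 kcal/mol of electronic energy to distort partner A into its transition-state shape at B3LYP-D3(BJ)/def2-SVP in the gas phase. Next comes 9.2 kcal/mol of electronic energy to distort partner B into its transition-state shape at B3LYP-D3(BJ)/def2-SVP in the gas phase. Against these stands an electronic interaction energy of -19.6 kcal/mol between the two distorted partners at the transition state at B3LYP-D3(BJ)/def2-SVP in the gas phase.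

How high is the climb, then? The step has a 15.9 kcal/mol barrier in electronic energy above the complex of the two partners at ωB97M-V/def2-TZVP//B3LYP-D3(BJ)/def2-SVP in the gas phase. And where does it end? The path closes with a reaction energy in electronic energy between the minima at the two ends of the path at ωB97M-V/def2-TZVP//B3LYP-D3(BJ)/def2-SVP in the gas phase that comes to -81.4 kcal/mol.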